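I begin with what forms and what breaks, and I read it off the step.

`[CoH:3]<-1(<-[CH:5](=[CH2:2]1)CNC(=O)COc1ccc(N2[C@H](CC(=O)C=C2)C)cc1)(<-[C-:1]#[O+])(<-[C-]#[O+])<-[C-]#[O+]>>[Co:3](<-[C-]#[O+])(<-[C-]#[O+])([CH2:2][CH2:5]CNC(=O)COc1ccc(N2[C@H](CC(C=C2)=O)C)cc1)<-[C-:1]#[O+]`

C5-H3 forms while Co3-H3 and Co3-C5 turn into an agostic contact. The step is a hydride shift from cobalt to the inner carbon of a bound alkene. Now I list what sits on the metal. At the start Co3 holds three carbon monoxide ligands. Co3 also holds the hydride H3 and, side-on, the terminal alkene C5-C2. C5 carries a chain with an amide, ending in an aryl ether and a six-membered enaminone ring. OrbMol v2 (a neural network potential) provided both energies and geometries; OrbMol v2 approximates ωB97M-V/def2-TZVPD, and a small network trained at this level on like steps corrected geometries and energies alike. I look at the arrangement next. The alkene starts lined up with the bond from Co3 to H3. On Co3, C1 starts opposite H3, and at the end it stands beside H3. Though it is not drawn, at the end H3 and C5 are still held by Co3, an agostic contact. Now I set the forecast beside the calculation.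

The forecaster saw the drawing, the kind of step, the method and a note on the starting form, and no number. The forecaster judged the step easy, reasoning that the metal and its alkene needed little reorganisation. It expected H3 to migrate to the substituted carbon C5 while C2 stayed on the metal and tightened into a sigma bond, a motion it took to carry a small barrier on an electron-rich late metal with strong acceptor ligands. It reasoned that C1 lost a strong partner as the hydride left, a slight help, and it charged some steric cost to the substituted carbon and its amide-bearing chain. It judged the aryl enaminone fragment a remote spectator. It expected the product to have an open site, with a hydrogen on C5, possibly H3 itself, leaning back toward the metal. It reasoned that a metal-carbon sigma bond and a carbon-hydrogen bond, replacing the alkene pi bond and the metal-hydrogen bond, made the step modestly downhill. It pictured an early to central saddle, with Co3-H3 stretched only a little and C5-H3 still long.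

Now the calculation. The measure is gas-phase electronic energy, from the starting form. The calculation finds a barrier of 1.3 kcal/mol. The path was followed from one initial conformer. The forecast of 6.0 kcal/mol for the barrier turned out 4.7 kcal/mol too high. I turn to the overall energy. The second minimum sits 8.7 kcal/mol below the first, and I note a return barrier of 10.0 kcal/mol. The guess for end minus start, -7.0 kcal/mol, lay 1.7 kcal/mol too high.

I follow the hydrogen first. C5-H3 is 1.67 Å at the transition state and 1.16 Å at the end. The guess for C5-H3 at the transition state, 1.68 Å, turned out 0.01 Å too long. Co3-H3 comes to 1.50 Å in the transition state, against 1.48 Å at the start and 1.76 Å at the end. On Co3-H3 at the transition state the forecaster offered 1.51 Å, which is 0.01 Å too long. Then I check the alkene and the metal. Co3-C5 runs from 2.22 Å at the start to 2.14 Å in the transition state and to 2.23 Å at the end. C5-C2 runs from 1.36 Å at the start to 1.40 Å in the transition structure and to 1.50 Å at the end. At the saddle point Co3-C2 is 2.08 Å, at the end 1.96 Å, and Co3-C1 goes from 1.80 Å at the start to 1.78 Å in the transition structure and to 1.77 Å at the end. I take the angles last. The angle C2-Co3-H3 measures 89° at the saddle point, and the angle Co3-H3-C5 measures 85° in the transition structure.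

Which spin state did I get? All three points were treated as singlets. How firm is the barrier? In one direction, forward or back, the barrier lies near the method's error. What about the moving hydrogen? Electronic energies hold no zero-point energy, and a hydrogen moves in this step. How many ligand arrangements? One arrangement of the ligands was computed. What about the enaminone ring and the amide? No other reactive group of the molecule was tested. The calculation did not choose which carbon ends on cobalt; the drawing set it.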